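How high is the barrier for `[H]/[N:8]=[CH:2]\C.C1=[CH:4][CH:3]1[CH3:5]>>C[CH:2]([NH2:8])/[CH:4]=C\[CH:3]=[CH2:5]`, and how much does that number depend on the level of theory?

Start with the bonds. C2-C4 and N8-H5 have to form, and C4-C3 and C5-H5 have to break. Now read the labels on the two molecules to see what that means. C2 carries a methyl group and a double bond to N8, and N8 bears one hydrogen. The other molecule is a three-membered ring, and its ring atom C3 carries the methyl carbon C5, which holds H5. Breaking C4-C3 opens the ring. C4 becomes attached to C2, and H5 moves from C5 to N8. C3-C5 rises to a double bond, and C2-N8 drops to a single bond. At the saddle point, the reacting atoms form a ring of six atoms: C2, C4, C3, C5, H5 and N8.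

That saddle point and the minima on both sides were optimised at B3LYP-D3(BJ)/def2-SVP, and every other level here is a single point on those geometries. Two questions are open. How high is the saddle point at each level? And how far apart are the numbers?

Energies are given in electronic energy at B3LYP-D3(BJ)/def2-SVP in the gas phase, unless something else is named, and a barrier is counted from the separated molecules. Take the shifts one level at a time. Set against B3LYP-D3(BJ)/def2-SVP, M06-2X/def2-TZVP//B3LYP-D3(BJ)/def2-SVP raises the barrier, counted from the separated molecules, by 11.2 kcal/mol, both in electronic energy in the gas phase. The next level has its own shift: set against B3LYP-D3(BJ)/def2-SVP, ωB97M-V/def2-TZVP//B3LYP-D3(BJ)/def2-SVP raises the barrier, counted from the separated molecules, by 9.4 kcal/mol, both in electronic energy in the gas phase.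

Now the barriers themselves, in the same order. The calculation gives the step a 41.5 kcal/mol barrier in electronic energy above the separated molecules at B3LYP-D3(BJ)/def2-SVP in the gas phase. Then comes a 52.7 kcal/mol barrier in electronic energy above the separated molecules at M06-2X/def2-TZVP//B3LYP-D3(BJ)/def2-SVP in the gas phase. The third value is a 51.0 kcal/mol barrier in electronic energy above the separated molecules at ωB97M-V/def2-TZVP//B3LYP-D3(BJ)/def2-SVP in the gas phase.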